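Notes to self: a ketene and an aldehyde, and what hangs on the atoms that react. In the ketene `CC(C)[CH:9]=[C:3]=O`, C9 is the end carbon: it carries one hydrogen and an isopropyl group, and it is double-bonded to C3. C3 carries no hydrogen and no carbon substituent of its own; its second double bond goes to the unlabelled oxygen. In the aldehyde `COC(=O)OC[CH:5]=[O:7]`, C5 is the formyl carbon and O7 the formyl oxygen. C5 carries one hydrogen and a methylene group, and O7 is bound to C5 alone. That methylene group is bound through oxygen to a methyl carbonate group, so the carbonate group is one carbon away from C5.

Now what happens at these atoms. C9-C5 forms and C3-O7 forms, while C9-C3 drops to a single bond and C5-O7 drops to a single bond. Walking round the new connections gives the loop C9, C5, O7, C3, and back to C9.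

The product `COC(=O)OC[C@H]1OC(=O)[C@H]1C(C)C` has a four-membered ring and is a cyclic ester. In the labelled drawing `COC(=O)OC[C@@H:5]1[C@H:9](C(C)C)[C:3](=O)[O:7]1`, C3 is the ring's carbonyl carbon: it keeps the oxygen that came with the ketene and is bound to O7, now the ring oxygen. The isopropyl group stays on C9, which stands between C3 and C5. The methylene group with its carbonate stays on C5, which stands between C9 and O7, so the two substituents end up on neighbouring ring carbons. C5 and C9 each keep their hydrogen, and both are drawn as stereocentres. The carbonate group comes through as drawn in the aldehyde, at the end of the side chain on C5.

This reaction's class has a card, which rests on 33 reactions of our own computing; each is, as drawn, a [2+2] cycloaddition of a ketene with a carbonyl compound to a beta-lactone, and has a path that joins its two ends; all of them pair a monosubstituted ketene with an aliphatic aldehyde, come from parent structures in which the group on the ketene's end carbon and the group on the methylene carbon beside the formyl group are varied, pair no halogen on the ketene's end carbon with a group bound through O, N, S or Se on that methylene carbon, and have 12 to 15 non-hydrogen atoms in all; the card was counted without this reaction, of which the same holds. A barrier counts from the separated molecules; all energies are electronic, at ωB97M-V/def2-TZVP//B3LYP-D3(BJ)/def2-SVP in the gas phase. The card's barriers have a median of 19.9 kcal/mol, which is the card's estimate for this reaction; eight of ten lie between 12.9 kcal/mol and 23.4 kcal/mol. How far such an estimate carries, the members show: left out in turn and given the median of the others, they are missed by 4.0 kcal/mol on the mean; for 30% of them the estimate lies within two kcal/mol. Calculated, this reaction's barrier is 21.8 kcal/mol. This barrier lies inside the span in which eight of ten of the card's barriers lie. The estimate came out 1.9 kcal/mol too low, a miss smaller than the card's mean error of 4.0 kcal/mol. At the saddle point, C9-C5 measures 2.22 Å to 2.47 Å in eight of ten of the card's reactions; the estimate, their median, is 2.37 Å, the calculated length 2.18 Å, 0.19 Å apart; C3-O7 measures 1.67 Å to 1.90 Å in eight of ten of the card's reactions; the estimate, their median, is 1.75 Å, the calculated length 1.92 Å, 0.17 Å apart. Which of the two forming bonds is the longer, the estimate has right: C9-C5. The saddle point is early, judged by how far the bond changes have come.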